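`COc1cccc([C:1]2=[C:5](C(F)(F)F)[CH2:7][C:9](=[O:8])[CH2:6]2)c1>>COc1cccc([C:1]([C:5](C(F)(F)F)=[CH2:7])=[CH2:6])c1.[C-:9]#[O+:8]`

`N#CC[C:1]1=[C:5](C(F)(F)F)[CH2:7][C:9](=[O:8])[CH2:6]1>>N#CC[C:1]([C:5](C(F)(F)F)=[CH2:7])=[CH2:6].[C-:9]#[O+:8]`

The two reactions drawn here belong to one class: read from left to right, each is a cheletropic loss of carbon monoxide from a cyclic ketone to a diene.

Same in both: the ring and everything that happens to it. Each reactant is a ketone built on a five-membered carbon ring, with one double bond in the ring and a trifluoromethyl group on that double bond. Going round the ring: C1 is double-bonded to C5, C5 carries the trifluoromethyl group and is bonded to the methylene carbon C7, C7 is bonded to the carbonyl carbon C9, C9 holds O8 and is bonded to the second methylene carbon C6, and C6 is bonded back to C1. Two bonds break, C7-C9 and C6-C9, and nothing new joins atoms that were apart. C7-C5 rises to a double bond, C1-C6 rises to a double bond, C9-O8 rises to a triple bond, and C5-C1 drops to a single bond. C9 leaves with O8 as carbon monoxide. The other product is an open-chain diene with C6 and C7 as its methylene ends and C1 and C5 as its inner carbons; the trifluoromethyl group stays on C5.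

The one change is the group on C1. In the 3-methoxyphenyl member it is a benzene ring bonded to C1 through a ring carbon, with the methoxy group meta to that bond. In the cyanomethyl member it is a methylene carbon bonded to C1 and bearing a cyano group. C1 loses no bond and gains none; it is bonded to C6, which loses its bond to C9.

Every barrier below is an electronic energy in the gas phase; gaps of 1.0 kcal/mol or less are left uncalled; the two barriers have the same kind of zero: the reactant at its lowest located minimum; each structure is the one optimised at B3LYP-D3(BJ)/def2-SVP, whatever the level of its energy.

The 3-methoxyphenyl member's barrier stands at 54.7 kcal/mol and the cyanomethyl member's at 52.8 kcal/mol at M06-2X/def2-TZVP; the gap is 1.9 kcal/mol, and the lower barrier is the cyanomethyl member's.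

The 3-methoxyphenyl member comes to a barrier of 56.8 kcal/mol at ωB97M-V/def2-TZVP, the cyanomethyl member to one of 55.4 kcal/mol; between the two lies a gap of 1.4 kcal/mol, the cyanomethyl member being the lower.

The barriers move by +2.1 kcal/mol for the 3-methoxyphenyl member and by +2.6 kcal/mol for the cyanomethyl member between M06-2X/def2-TZVP and ωB97M-V/def2-TZVP; taken as the cyanomethyl member's barrier less the 3-methoxyphenyl member's, the gap is -1.9 kcal/mol at M06-2X/def2-TZVP and -1.4 kcal/mol at ωB97M-V/def2-TZVP, a move of 0.5 kcal/mol.

Taking the counted pairs of the class together, 320 pairs of 264 reactions, 2.4 kcal/mol is the median size of a barrier's move and 0.2 kcal/mol that of a gap's; eight of ten gaps move by 0.4 kcal/mol or less; the order that is called at M06-2X/def2-TZVP, in 144 pairs, stands at ωB97M-V/def2-TZVP in 123, is turned round in none and is too close to call in 21; this pair is among those counted.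

If a further pair of this class is in question, the gap at M06-2X/def2-TZVP carries over to ωB97M-V/def2-TZVP as it is, within 0.4 kcal/mol in eight cases of ten; a single barrier is another matter: its median move, 2.4 kcal/mol, is at least twice the gap's, 0.2 kcal/mol; none of these numbers says how accurate either level is.

This pair's own move of the gap, 0.5 kcal/mol, lies beyond the 0.4 kcal/mol that covers eight cases of ten; and the order stands: the lower barrier is the cyanomethyl member's at M06-2X/def2-TZVP and at ωB97M-V/def2-TZVP.

How often such an estimate holds was counted on some computed cases of the class; for further cases it may hold less often.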